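`CC(=O)c1ccc([C-:3]([CH:1]=[CH2:4])[N+:7]#[C:8]C)cc1`

The bonds to be made and broken run between the labelled atoms C1, C3, C4, N7 and C8 of this drawing: `CC(=O)c1ccc([C-:3]([CH:1]=[CH2:4])[N+:7]#[C:8]C)cc1>>CC(=O)c1ccc([C:3]2=[CH:1][CH2:4][C:8](C)=[N:7]2)cc1`. As drawn, from left to right, this step is a 1,5-electrocyclisation of a C-vinyl nitrile ylide. The left side is a single open-chain molecule, `[CH2:4]=[CH:1][C-:3]([N+:7]#[C:8]C)c1ccc(C(C)=O)cc1`. The five labelled atoms lie along one unbranched chain, with C4 and C8 at its two ends. C3 is drawn as a carbanion carbon with a formal negative charge, and N7, the atom next to it in the chain, bears a formal positive charge. A triple bond joins N7 to C8, and C8 carries a methyl group. C3 bears a vinyl group, whose double bond is C1-C4 and whose methylene end is C4. C3 also bears a benzene ring, and that ring holds an acetyl group in the para position. The right side is again one molecule, `CC(=O)c1ccc([C:3]2=[CH:1][CH2:4][C:8](C)=[N:7]2)cc1`, and it has no formal charge on any atom. The new bond is C8-C4, which joins the two ends of the chain and closes a ring of five atoms. No bond between the labelled atoms is gone on the product side. Three of the drawn bonds differ in order between the two sides. C3-C1 rises to a double bond. C1-C4 drops to a single bond. C8-N7, a triple bond on the left, is a double bond on the right. A single level serves throughout, B3LYP-D3(BJ)/def2-SVP in the gas phase, for geometries and harmonic frequencies too; in this class one molecule becomes another; both reaction energies are differences between the reactant and the product, each at its lowest located minimum, product side less reactant side. A correction of +1.9 kcal/mol leads from this step's reaction energy of -42.4 kcal/mol in electronic energy to -40.5 kcal/mol with zero-point energy. Zero-point energy is what vibrations hold even at absolute zero; the number of molecules stays the same, so no free motion is traded for vibration: the correction comes from vibrations that have grown stiffer or softer. Taking every class together, over 14,077 computed steps in which one molecule becomes another, none larger than 26 non-hydrogen atoms, the median of the corrections is 0.0 kcal/mol and four in five fall between -0.9 kcal/mol and +1.8 kcal/mol; so a step of no known class is estimated by its electronic reaction energy unchanged, with 1.8 kcal/mol as the margin. Narrowed to this class (99 counted steps) the median correction is +1.9 kcal/mol and four in five fall between +1.6 kcal/mol and +2.1 kcal/mol; the step told here stands inside that range. The finer rule puts the reaction energy with zero-point energy of a further step of the class at its electronic reaction energy plus 1.9 kcal/mol, margin 0.3 kcal/mol, that range's farthest reach from its median; a margin here is on the correction alone, not on the reaction energy's own accuracy. Worked on this step, the rule by the count of molecules keeps -42.4 kcal/mol; computed: -40.5 kcal/mol; 1.9 kcal/mol apart, outside the count's margin of 1.8 kcal/mol. With the class's median, -42.4 kcal/mol plus 1.9 kcal/mol, the estimate for this step, -40.5 kcal/mol, meets the computed value to the tenth; of the two the class's rule lands nearer. With the geometries unchanged, a better level, ωB97M-V/def2-TZVP, gives this step an electronic reaction energy of -52.0 kcal/mol.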